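In `Cl[C:8]#[N+:7][O-:5].C[C@H](Br)[CH:4]=[O:6]>>C[C@H](Br)[C@@H:4]1[O:5][N:7]=[C:8](Cl)[O:6]1`, a chlorine sits on the nitrile oxide carbon C8, and the aldehyde carbon C4 carries one hydrogen and stands next to a stereogenic carbon bearing bromine and a methyl group. The step drawn here, read from left to right, is a 1,3-dipolar cycloaddition of a nitrile oxide to a carbonyl group. The nitrile oxide `[O-:5][N+:7]#[C:8]Cl` has a formal positive charge on N7, a formal negative charge on O5 and a triple bond between C8 and N7. The aldehyde `C[C@H](Br)[CH:4]=[O:6]` brings the double bond between O6 and C4. Two bonds form: C8-O6 joins the nitrile oxide carbon to the carbonyl oxygen, and O5-C4 joins the nitrile oxide oxygen to the carbonyl carbon. C8-N7 drops to a double bond, and O6-C4 drops to a single bond. The product `C[C@H](Br)[C@@H:4]1[O:5][N:7]=[C:8](Cl)[O:6]1` has a five-membered ring in the order C4, O5, N7, C8, O6, and C4 is a stereocentre in it. No structure was relaxed in a solvent model: each such model acts on the gas-phase geometries as they are; a barrier is counted from the separated molecules; every barrier here is an electronic energy at B3LYP-D3(BJ)/def2-SVP. This step's barrier stands at 6.8 kcal/mol in the gas phase and at 8.1 kcal/mol in a conductor-like polarizable continuum model of toluene, a shift of +1.3 kcal/mol with the change of medium. Among the steps counted for the class, 72 in all, a median shift of +1.5 kcal/mol is found, and a span of +1.2 kcal/mol to +1.9 kcal/mol for eight of ten; this step, itself counted, lies within that span. If a further step of this class is in question, the class's rule gives that step's barrier in the conductor-like model of toluene as the one in the gas phase plus 1.5 kcal/mol, in most cases within 0.4 kcal/mol, the farthest that the span runs from its median; the margin speaks of the shift alone and leaves open whether the continuum model is right. Carried out on this step, the rule gives 6.8 kcal/mol plus 1.5 kcal/mol, that is 8.3 kcal/mol, beside 8.1 kcal/mol computed in the conductor-like model of toluene; the two lie 0.2 kcal/mol apart, inside the margin; without the 1.5 kcal/mol of the rule the gap is 1.3 kcal/mol.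

How often such an estimate holds was counted on some computed cases of the class; for further cases it may hold less often.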